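A: The bonds to make and break can be read from `C[N:7]([O:4]N)[CH:9](C)[CH:6]=O>>C/[N:7]=[CH:9]/C.N[O:4][CH:6]=O`: C6-O4 forms, C9-C6 and N7-O4 break, and C9-N7 rises to a double bond.

B: So O4 leaves N7 and ends up on C6. What stays in place on each fragment?

A: O4 keeps its amino group, and C6 keeps its hydrogen and its carbonyl oxygen. N7 keeps its methyl group, and C9 keeps its methyl group and its hydrogen. One molecule becomes two.

B: Where was the geometry found?

A: The saddle point and the minima on both sides were optimised at B3LYP-D3(BJ)/def2-SVP in the gas phase. At the saddle point, the reacting atoms C6, O4, N7 and C9 form a ring of four atoms. Every other level here is a single point on those geometries.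

B: Two questions, then. How high is this saddle point above the reactant minimum, and how far does that number differ from level to level?

A: Start with the level of the geometry. Energies are given in electronic energy at B3LYP-D3(BJ)/def2-SVP in the gas phase, unless something else is named, and a barrier is counted from the minimum at the reactant end of the path. The calculation finds a barrier in electronic energy above the minimum at the reactant end of the path at B3LYP-D3(BJ)/def2-SVP in the gas phase that comes to 42.4 kcal/mol for this step.

B: And the next level, on the same basis set?

A: That single point comes with a barrier in electronic energy above the minimum at the reactant end of the path at B3LYP/def2-SVP//B3LYP-D3(BJ)/def2-SVP in the gas phase that comes to 42.9 kcal/mol.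

B: What about the two levels on the other basis set?

A: The first of them yields a barrier in electronic energy above the minimum at the reactant end of the path at M06-2X/def2-TZVP//B3LYP-D3(BJ)/def2-SVP in the gas phase that comes to 52.8 kcal/mol. The second brings a barrier in electronic energy above the minimum at the reactant end of the path at ωB97M-V/def2-TZVP//B3LYP-D3(BJ)/def2-SVP in the gas phase that comes to 50.2 kcal/mol.

B: Now the other end of the path. What do the same levels say about the two products, in the same sequence?

A: The geometry's own level gives a -39.5 kcal/mol reaction energy in electronic energy between the minima at the two ends of the path at B3LYP-D3(BJ)/def2-SVP in the gas phase. Next comes a -40.9 kcal/mol reaction energy in electronic energy between the minima at the two ends of the path at B3LYP/def2-SVP//B3LYP-D3(BJ)/def2-SVP in the gas phase. The remaining two are a -37.7 kcal/mol reaction energy in electronic energy between the minima at the two ends of the path at M06-2X/def2-TZVP//B3LYP-D3(BJ)/def2-SVP in the gas phase and a -37.5 kcal/mol reaction energy in electronic energy between the minima at the two ends of the path at ωB97M-V/def2-TZVP//B3LYP-D3(BJ)/def2-SVP in the gas phase.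

B: Back to the saddle point. How large is each shift against the level of the geometry, taking the levels in the same sequence?

A: Going from B3LYP-D3(BJ)/def2-SVP to B3LYP/def2-SVP//B3LYP-D3(BJ)/def2-SVP, in electronic energy in the gas phase, moves the barrier, counted from the minimum at the reactant end of the path, by 0.5 kcal/mol, which counts as about the same.

B: And on the other basis set?

A: Going from B3LYP-D3(BJ)/def2-SVP to M06-2X/def2-TZVP//B3LYP-D3(BJ)/def2-SVP, in electronic energy in the gas phase, raises the barrier, counted from the minimum at the reactant end of the path, by 10.4 kcal/mol. Going from B3LYP-D3(BJ)/def2-SVP to ωB97M-V/def2-TZVP//B3LYP-D3(BJ)/def2-SVP, in electronic energy in the gas phase, raises the barrier, counted from the minimum at the reactant end of the path, by 7.8 kcal/mol.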